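Which bonds have to be made and broken on the way across `C[C:9](=[O:6])[CH:5]=[C:3]=[O:8].Br[C:10]#[CH:1]>>C[c:9]1[o:6][c:10](Br)[cH:1][c:3](=[O:8])[cH:5]1`?

The step drawn here, read from left to right, is a [4+2] cycloaddition of an alpha-oxoketene with an alkyne to a 4H-pyran-4-one.

Two bonds have to be made, O6-C10 and C3-C1, and no bond is lost outright. On the left stand two molecules. The alpha-oxoketene `C[C:9](=[O:6])[CH:5]=[C:3]=[O:8]` brings its ketone oxygen O6 and its ketene carbon C3, the one that carries O8. The alkyne `Br[C:10]#[CH:1]` brings C10, which bears the bromine, and C1, which bears a hydrogen. On the right stands one molecule, `C[c:9]1[o:6][c:10](Br)[cH:1][c:3](=[O:8])[cH:5]1`, a six-membered ring with one oxygen in it. Within that ring O6-C9 drops to a single bond, C9-C5 rises to a double bond, C5-C3 drops to a single bond, and C10-C1 drops to a double bond. A methyl group stands on C9 and a hydrogen on C5.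

The class is one in which two molecules become one; everything here is at B3LYP-D3(BJ)/def2-SVP in the gas phase, the geometries and harmonic frequencies too; for both reaction energies the reactant side's energy is taken off the product side's: a difference between the separate, relaxed molecules of the two sides; free energies are for ideal gases at 298.15 K, each species at 1 atm. This step has an electronic reaction energy of -67.0 kcal/mol; in free energy it stands at -49.1 kcal/mol: a correction of +17.9 kcal/mol. Two molecules end as one, so free motion has turned into vibration: the entropy term alone comes to +14.4 kcal/mol; the rest of the correction, +3.5 kcal/mol, is zero-point energy and thermal enthalpy. Taking every class together, over 22,021 computed steps in which two molecules become one, none larger than 28 non-hydrogen atoms, the median correction is +18.1 kcal/mol, four in five from +16.1 kcal/mol to +19.7 kcal/mol; so a step of no known class is estimated by its electronic reaction energy plus 18.1 kcal/mol, with 2.0 kcal/mol as the margin. The margin is too narrow for some kinds of joining, though, whose correction is only about 15 kcal/mol. +18.8 kcal/mol is the median correction of 277 counted steps of this one class; four in five of them lie from +17.5 kcal/mol to +20.1 kcal/mol; this step's own correction lies inside that range. The reaction energy in free energy of a further step of this class is estimated by its electronic reaction energy plus 18.8 kcal/mol, the margin being 1.3 kcal/mol, that range's farthest reach from its median; such a margin covers the correction alone and says nothing of how accurate either reaction energy is. For this step the coarser estimate is -48.9 kcal/mol, the computed value -49.1 kcal/mol: 0.2 kcal/mol away, inside the coarser rule's margin of 2.0 kcal/mol. With the class known, -67.0 kcal/mol plus 18.8 kcal/mol comes to -48.2 kcal/mol, which leaves 0.9 kcal/mol to the computed -49.1 kcal/mol, inside the class's margin of 1.3 kcal/mol; the nearer estimate is the coarser one.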